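Student: When somebody quotes "the barrier" of this elimination, which number do they mean?

Let us start with the structures, `C[C@H:6]([CH3:7])[N+:5](C)(C)[O-:8]>>C[CH:6]=[CH2:7].C[N:5](C)[OH:8]`. N5 carries a positive formal charge, two methyl groups, the oxide oxygen O8 with its negative charge, and C6. C6 bears one hydrogen and two methyl groups, and one of these is C7 with H7 on it. In the step H7-O8 forms, H7-C7 breaks, C6-N5 breaks, and C7-C6 rises to a double bond. The reacting atoms make a ring of five atoms at the transition state, and the products are `C=CC` and `CN(C)O`.

What would one expect without a computer? The forecaster reasoned that the oxide oxygen is a strong internal base held close to the hydrogen it takes, which should keep the cost of the climb down. It reasoned that the small ring would force a bent hydrogen transfer, and that the breaking bond to nitrogen should be a strong one. It thought that the hydrogens on C7 would have no special acidity. For the reaction energy, the forecaster argued that the formal charges would be cancelled in the products, and that the new bonds should outweigh the old ones.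

Now a convention is needed: unless something else is named, an energy here is an electronic energy at M06-2X/def2-TZVP on geometries from B3LYP-D3(BJ)/def2-SVP in the gas phase, and a barrier is counted from the reactant at its lowest located minimum. At this level the calculation gives a barrier of 28.4 kcal/mol. On the height of the climb, the forecast of 27.0 kcal/mol for the barrier came out 1.4 kcal/mol too low, which counts as a hit. On the balance of the two sides, the blind forecast of -8.0 kcal/mol for the reaction energy between the separate, relaxed molecules of the two sides at M06-2X/def2-TZVP came out 16.3 kcal/mol too low.

That was the bare electronic energy. Zero-point energy is the vibrational energy that a molecule keeps even at absolute zero. Here going from electronic energy to electronic energy with zero-point energy lowers the barrier by 4.2 kcal/mol. Enthalpy adds the thermal energy of motion at the chosen temperature. The calculation gives a barrier of 24.2 kcal/mol in enthalpy above the reactant at its lowest located minimum at M06-2X/def2-TZVP//B3LYP-D3(BJ)/def2-SVP in the gas phase. Free energy brings in the entropy as well, with every vibration treated as a harmonic oscillator. For this step going from electronic energy to free energy (harmonic, 1 atm) lowers the barrier by 4.4 kcal/mol. The treatment of low modes after Grimme blends, for each vibration, the entropy of a harmonic oscillator with that of a free rotor, and the softer the vibration, the more of the rotor goes into it. It gives a barrier of 24.0 kcal/mol in free energy (low modes after Grimme, 1 atm) above the reactant at its lowest located minimum at M06-2X/def2-TZVP//B3LYP-D3(BJ)/def2-SVP in the gas phase.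

The second choice is the starting point. Counted along the path, the calculation gives a barrier of 28.4 kcal/mol in electronic energy above the minimum at the reactant end of the path at M06-2X/def2-TZVP//B3LYP-D3(BJ)/def2-SVP in the gas phase.

The third choice is the level of theory: the same saddle point gives a barrier in electronic energy above the reactant at its lowest located minimum of 18.1 kcal/mol at B3LYP-D3(BJ)/def2-SVP, 21.4 kcal/mol at B3LYP-D3(BJ)/def2-TZVP, 24.2 kcal/mol at M06-2X/def2-SVP, 23.2 kcal/mol at ωB97M-V/def2-SVP and 28.4 kcal/mol at M06-2X/def2-TZVP. The medium comes at the end: going from the gas phase to a conductor-like polarizable continuum model of toluene at B3LYP-D3(BJ)/def2-SVP raises the barrier by 2.9 kcal/mol, and going from the gas phase to a conductor-like polarizable continuum model of acetonitrile at B3LYP-D3(BJ)/def2-SVP raises the barrier by 5.4 kcal/mol.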